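In `N#CC[C:4]#[N+:1][S-:5].CS[CH:7]=[CH2:2]>>CS[C@H:7]1[C:4](CC#N)=[N:1][S:5][CH2:2]1` two bonds have to be made, C4-C7 and S5-C2, and two have to give up a bond order, C4-N1 and C7-C2. As drawn, from left to right, this step is a 1,3-dipolar cycloaddition of a nitrile sulfide to an alkene. One molecule, `N#CC[C:4]#[N+:1][S-:5]`, is the nitrile sulfide. Its chain runs from S5, which carries the formal negative charge, through N1, which carries the formal positive charge, to C4, and a triple bond joins N1 to C4. C4 bears a cyanomethyl group, a methylene carbon with a cyano group on it; that cyano group is drawn unaltered on both sides of the reaction. The other molecule, `[CH2:2]=[CH:7]SC`, is methyl vinyl sulfide. Its carbon-carbon double bond joins C7 and C2. C7 bears one hydrogen and the sulfur of the methylthio group, and C2 is a methylene end with two hydrogens. The two ends of the nitrile sulfide meet the two ends of the alkene: C4 meets C7, the carbon with the methylthio group, and S5 meets C2. C4-C7 forms as a new carbon-carbon bond, and S5-C2 forms as a new sulfur-carbon bond. C7-C2 drops to a single bond, and C4-N1 drops to a double bond. No bond is broken outright in this step, and nothing leaves. The product `CS[C@@H:7]1[CH2:2][S:5][N:1]=[C:4]1CC#N` has a new five-membered ring of three carbons, N1 and S5, and the formal charges are gone. In it C4 bears the cyanomethyl group and its double bond to N1, C7 bears the methylthio group and one hydrogen and is a stereocentre, drawn in one configuration, and C2 is a methylene group bonded to S5. The geometries come from B3LYP-D3(BJ)/def2-SVP; the barriers, electronic energies in the gas phase, count from the separated molecules. This step's barrier reads 9.1 kcal/mol at M06-2X/def2-TZVP and 7.4 kcal/mol at ωB97M-V/def2-TZVP, a move by -1.7 kcal/mol. In its class, 453 steps computed alike, the same change comes to -1.4 kcal/mol in the median and to between -2.0 kcal/mol and -0.9 kcal/mol in eight of ten: this step lies inside that span. In eight of ten or more of these steps the class's median, added to the barrier at M06-2X/def2-TZVP, gave the barrier at ωB97M-V/def2-TZVP to within 0.6 kcal/mol: on a next step of the class computed alike allow for that much. This step's own sum, 7.7 kcal/mol, misses its barrier at ωB97M-V/def2-TZVP by 0.3 kcal/mol: within the allowance.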